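`C/[CH:9]=[CH:8]/N.C/[N:5]=[CH:6]/N`

What do the structures show, taken on no one's word? In one molecule C9 carries a methyl group and is double-bonded to C8, which carries an amino group. In the other N5 carries a methyl group and is double-bonded to C6, which also carries an amino group. The reaction as drawn is `C/[CH:9]=[CH:8]/N.C/[N:5]=[CH:6]/N>>C[N:5]1[CH:6](N)[CH:9](C)[CH:8]1N`. The product is drawn with a four-membered ring. Two bonds form, C6-C9 and N5-C8. C8-C9 drops to a single bond, and C6-N5 drops to a single bond.

From the structures one would expect the amino group on C8 to push electron density onto C9, and that should make C9 the nucleophilic end. C6 should be the electrophilic site of the other molecule, but its amino group would blunt that. The forecaster argued that a synchronous closure of the two double bonds would be disfavoured. The forecaster reasoned that C9 should attack C6 first, and that N5 would swing onto C8 only once the carbon-carbon bond was largely made. The forecaster expected no true intermediate, and it pictured a single saddle point on a path in two stages. The forecaster reasoned that the weak electrophile at C6 and charge separation without solvent help would both push the barrier up. The forecaster concluded that the transition state would be central in overall geometric progress.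

From what zero is any climb counted? Barriers are counted from the complex of the two partners; unless something else is named they are given in electronic energy, in the gas phase, at B3LYP-D3(BJ)/def2-SVP. And what does a bond order mean here? Charges are IAO charges and bond orders are Wiberg bond orders in the IAO basis.

How far apart do C6 and C9 stand, and N5 and C8? 4% into the stretch of the path in which the bonds change, the electronic energy at B3LYP-D3(BJ)/def2-SVP in the gas phase stands at 25.7 kcal/mol above the complex of the two partners; C6-C9 is 2.25 Å long (bond order 0.11), N5-C8 is 2.74 Å long (0.02).

Where does the transition state lie? The transition state comes at 37% of the stretch of the path in which the bonds change. Which of C6-C9 and N5-C8 has moved on at that point? C6-C9 is further along than N5-C8 at the transition state. How high is this saddle point? The calculation finds a barrier in electronic energy above the complex of the two partners at B3LYP-D3(BJ)/def2-SVP in the gas phase that comes to 56.1 kcal/mol. Beside it stands a barrier in electronic energy above the complex of the two partners at ωB97M-V/def2-TZVP//B3LYP-D3(BJ)/def2-SVP in the gas phase that comes to 55.6 kcal/mol. On the height, the blind forecast of 30.0 kcal/mol for the barrier in electronic energy above the complex of the two partners at B3LYP-D3(BJ)/def2-SVP in the gas phase was 26.1 kcal/mol too low. The blind forecast that the transition state would be central does not hold: judged by how far the bond changes have come, the transition state is early.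

Do C6-C9 and N5-C8 change at one moment, or one after the other? C6-C9 is half changed at 31% of the stretch of the path in which the bonds change, and N5-C8 is half changed at 56% of that stretch. The blind forecast that C6-C9 would change before N5-C8 along the path holds: along the path C6-C9 changes before N5-C8. How many stages does the path have? The forecast that the path would run in two stages does not hold: the path has a single stage.

And what of N5-C8, the bond that closes the ring? 73% into the stretch of the path in which the bonds change, the electronic energy at B3LYP-D3(BJ)/def2-SVP in the gas phase stands at 33.9 kcal/mol above the complex of the two partners; C6-C9 is 1.54 Å long (bond order 0.96), N5-C8 is 2.02 Å long (0.64). At 73% of that stretch the path is not yet at its end: the energy there lies 32.4 kcal/mol above the minimum at the product end of the path. The calculation gives a 1.5 kcal/mol reaction energy in electronic energy between the minima at the two ends of the path at B3LYP-D3(BJ)/def2-SVP in the gas phase. B3LYP-D3(BJ)/def2-SVP puts this step's reaction energy too high: on the same geometries ωB97M-V/def2-TZVP gives -2.9 kcal/mol. In electronic energy the step is therefore downhill, not uphill.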